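On the board we have `N[C:12](O)([CH3:9])[CH2:2]N[CH:5]=[CH2:13]>>N[C:12](O)=[CH2:9].N1[CH:5]([CH3:13])[CH2:2]1`, the first reaction, and beside it `C#[C:1][C@H:7](N)[C:14](=[O:3])[NH2:4]>>N[CH:7]=[C:14]=[O:3].C#[C:1][NH2:4]`, the second reaction. We read both drawings slowly, and we take the first reaction whole before we touch the second.

What goes in on the first reaction's side is `N[C:12](O)([CH3:9])[CH2:2]N[CH:5]=[CH2:13]`. We begin at C12, a saturated carbon with four different groups around it: a hydroxyl group, an amino group, the methyl group C9 and the methylene carbon C2. C2 is bonded to a nitrogen, and that nitrogen carries a vinyl group, with C5 as the carbon on nitrogen and C13 as the methylene end. Its hydrogens sit on the methyl group, on C2, on the vinyl carbons, on both nitrogens and on the oxygen.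

Now the changes. H9 starts on the methyl carbon C9 and ends on C13: C9-H9 breaks and C13-H9 forms. The carbon C2 changes partners as well: C12-C2 breaks and C2-C5 forms. Alongside these, C12-C9 rises to a double bond and C5-C13 drops to a single bond. At the transition state the reacting atoms form a ring of six atoms: H9, C9, C12, C2, C5 and C13.

What stands at the end that was absent at the start? On one side we find `N[C:12](O)=[CH2:9]`, where C12 still holds its hydroxyl and amino groups and is now double-bonded to C9. On the other we find `N1[CH:5]([CH3:13])[CH2:2]1`. There the nitrogen, C2 and C5 make a ring of three atoms, and C13 has become a methyl group on that ring. The vinyl group is gone.

What does the calculation give for this ring of six moving atoms?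

The level is ωB97M-V/def2-TZVP on geometries from B3LYP-D3(BJ)/def2-SVP in the gas phase throughout; each barrier is counted from the minimum at the reactant end of the path. Zero-point and thermal terms come from a frequency calculation at B3LYP-D3(BJ)/def2-SVP, at 298.15 K. For the first reaction, in kcal/mol: 95.3 in electronic energy, 91.2 with zero-point energy, 91.0 as an enthalpy, 91.6 as a free energy (harmonic, 1 atm), 91.6 as a free energy (low modes after Grimme, 1 M).

We turn to the second reaction, which starts from `C#[C:1][C@H:7](N)[C:14](=[O:3])[NH2:4]`. Its stereocentre C7 carries a hydrogen, an amino group, the ethynyl group through C1, and the amide carbon C14. C14 bears the carbonyl oxygen O3 and the amide nitrogen N4. Its hydrogens sit on the end of the triple bond, on C7 and on the two nitrogens.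

The nitrogen N4 moves from carbon to carbon: C14-N4 breaks and N4-C1 forms. C7-C1 breaks in the same step, and C7-C14 rises to a double bond. Two bonds break here and one forms. At the transition state four of the five named atoms form a ring, and outside it lies C14-O3, a bond that is drawn double on both sides and changes only in its computed order.

At the end we find `N[CH:7]=[C:14]=[O:3]`, in which C7 keeps its amino group and is double-bonded to C14, and C14 is double-bonded to O3. Beside it stands `C#[C:1][NH2:4]`, where N4 now sits on C1 and the triple bond is still in place. Every hydrogen in this drawing stays on the atom that held it at the start.

For the second reaction, in kcal/mol: 92.2 in electronic energy, 90.4 with zero-point energy, 90.0 as an enthalpy, 91.1 as a free energy (harmonic, 1 atm), 90.9 as a free energy (low modes after Grimme, 1 M).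

From 1 atm to 1 M neither free-energy barrier moves: in each reaction one species becomes one saddle point. What is left of the last step once the standard state is set aside, 0.0 in the first reaction and -0.2 kcal/mol in the second, is the low modes' treatment after Grimme.

Back to the drawings, with both in view. Each reactant carries an amino group on a saturated carbon, and each gives up a carbon-carbon bond at that carbon and ends with a new double bond there. Much else separates them. One carries a vinyl group and a hydroxyl group, the other a triple bond and an amide group. One ends with a ring of three atoms, the other with open chains alone. H9 is the atom that travels from carbon to carbon on one side of the board. N4 does the same on the other side.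

Putting the two side by side, we find that in the first reaction a hydrogen is among the atoms whose bonds form or break, in the second reaction none is; both start from one molecule and end as more than one; the two are paired because their electronic barriers lie within 5.0 kcal/mol, their heavy atoms within three, they share no molecule and are not of one class.

The first reaction's barrier is the higher by 3.1 kcal/mol in electronic energy; in free energy (low modes after Grimme, 1 M) no more than 1.0 kcal/mol lies between the two. Zero-point energy gives -2.3, the step to enthalpy +0.2, the step to free energy -0.5 and the last step +0.2 kcal/mol to the first reaction's barrier less the second's: in sum -2.4 kcal/mol, from +3.1 kcal/mol in electronic energy to +0.7 kcal/mol in free energy (low modes after Grimme, 1 M); a plus raises the first reaction's barrier against the second's. Of the four steps zero-point energy moves the gap most; among pairs of this kind (a hydrogen at the changing bonds in one reaction alone; both from one molecule to more than one) chosen as this one is, computed alike, in which one step leads at all, it is that step in 81 of every 100. Adding zero-point energy moves the first reaction's barrier by -4.1 and the second reaction's by -1.8 kcal/mol: the first reaction's step is the lower.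

Look again at the methyl group on C12: C9-H9 is one of its bonds, and it breaks.

The drawings show twelve bonds to hydrogen at the start of the first reaction and six at the start of the second. The first reaction has twelve modes above 2,500 cm-1 in the reactant and eleven at the saddle point; the second has six and six; in both the first count equals the number of bonds to hydrogen atoms; the first reaction has one such mode fewer at its saddle point and one bond to hydrogen that breaks, C9-H9; the second reaction has none fewer and none that breaks. The first reaction's zero-point step has -4.6 from the modes above 2,500 cm-1 and +0.5 kcal/mol from all other modes together, the second's -0.7 and -1.1 kcal/mol: the part of the modes above 2,500 cm-1 is the lower in the first reaction. The zero-point step is the lower where a hydrogen is among the atoms whose bonds form or break, as in 82 of 100 pairs of this kind; here every pair of the kind is counted, whichever step leads, and only the two zero-point steps are compared. In the first reaction one stretch of a bond to hydrogen, a mode above 2,500 cm-1, is there in the reactant and not at the saddle point: that of the bond that breaks; its zero-point energy comes off the barrier; of the gap of 3.9 kcal/mol that the modes above 2,500 cm-1 put between the two zero-point steps, all other modes together close 1.6 kcal/mol again.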